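What exactly sits on the reacting atoms? The drawing has to answer that first: `CC[C:4]1=[CH:7][CH:2]=[CH:9]C1.FC(F)C[CH:1]=[O:5]>>CC[C@@:4]12C[C@@H:9]([CH:2]=[CH:7]1)[O:5][C@H:1]2CC(F)F`. An ethyl group stands on C4, at one end of the diene in the five-membered ring. The other end, C9, carries a hydrogen and joins the ring methylene, which links back to C4. On the second molecule the aldehyde carbon C1 carries a methylene, and that methylene leads to a difluoromethyl end. Which bonds must change? C4-C1 and C9-O5 form. C4-C7 and C2-C9 drop to single bonds, C7-C2 rises to a double bond, and C1-O5 drops to a single bond.

The step drawn here, read from left to right, is a hetero-Diels-Alder reaction of a diene with a heterodienophile.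

What could be said from the structures alone? The forecaster reasoned that an aldehyde was a poor dienophile next to an alkene bearing a carbonyl group. It reasoned that the carbon-oxygen pi bond was strong and that the orbital match with the diene was mediocre. The forecaster judged that the fluorinated chain would help somewhat, with the effect diluted by the extra carbon. It expected a barrier clearly above a typical activated all-carbon case. For the reaction energy the forecaster reasoned that a strong carbon-oxygen pi bond and a carbon-carbon pi bond would be traded for two sigma bonds. It expected a downhill step, noticeably less so than the all-carbon analogue.

Before any height means anything, its terms must be named: unless something else is named, barriers are counted from the separated molecules and given in electronic energy, in the gas phase, at ωB97M-V/def2-TZVP//B3LYP-D3(BJ)/def2-SVP. So how high is the saddle point? The calculation finds a barrier of 18.9 kcal/mol above the separated molecules, in electronic energy at ωB97M-V/def2-TZVP//B3LYP-D3(BJ)/def2-SVP in the gas phase. The blind forecast of 26.0 kcal/mol for the barrier in electronic energy above the separated molecules at ωB97M-V/def2-TZVP//B3LYP-D3(BJ)/def2-SVP in the gas phase proved 7.1 kcal/mol too high.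

Is that bare number the one to rely on? Zero-point motion is the first thing to ask about, and it brings a barrier of 21.3 kcal/mol above the separated molecules, in electronic energy with zero-point energy at ωB97M-V/def2-TZVP//B3LYP-D3(BJ)/def2-SVP in the gas phase. For enthalpy the figure is a barrier of 20.4 kcal/mol above the separated molecules, in enthalpy at ωB97M-V/def2-TZVP//B3LYP-D3(BJ)/def2-SVP in the gas phase. Free energy is the next question, and here the saddle point stands at a barrier of 35.1 kcal/mol above the separated molecules, in free energy (harmonic, 1 atm) at ωB97M-V/def2-TZVP//B3LYP-D3(BJ)/def2-SVP in the gas phase. What of the low modes? The Grimme treatment yields a barrier of 35.7 kcal/mol above the separated molecules, in free energy (low modes after Grimme, 1 atm) at ωB97M-V/def2-TZVP//B3LYP-D3(BJ)/def2-SVP in the gas phase.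

A standard state is the reference at which each species is counted: for a dissolved species a fixed concentration, for a gas a fixed pressure. On the molar reference the harmonic treatment yields a barrier of 33.2 kcal/mol above the separated molecules, in free energy (harmonic, 1 M) at ωB97M-V/def2-TZVP//B3LYP-D3(BJ)/def2-SVP in the gas phase. The low-mode treatment on that reference has a barrier of 33.8 kcal/mol above the separated molecules, in free energy (low modes after Grimme, 1 M) at ωB97M-V/def2-TZVP//B3LYP-D3(BJ)/def2-SVP in the gas phase.

And the zero of the count? The other candidate is the complex of the two partners. Counted from there, the saddle point lies at a barrier of 23.5 kcal/mol above the complex of the two partners, in electronic energy at ωB97M-V/def2-TZVP//B3LYP-D3(BJ)/def2-SVP in the gas phase. In free energy that zero yields a barrier of 27.9 kcal/mol above the complex of the two partners, in free energy (harmonic, 1 atm) at ωB97M-V/def2-TZVP//B3LYP-D3(BJ)/def2-SVP in the gas phase. Counted from the complex of the two partners the barrier in electronic energy at B3LYP-D3(BJ)/def2-SVP in the gas phase is 7.2 kcal/mol higher than counted from the separated molecules. Keep basis-set superposition in mind: with a double-zeta basis, partners that sit close use each other's basis functions, so the complex and the saddle point both come out a few kcal/mol too low relative to the separated molecules.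

Where does the step lead? The path has a reaction energy of -7.8 kcal/mol between the minima at the two ends of the path, in electronic energy at ωB97M-V/def2-TZVP//B3LYP-D3(BJ)/def2-SVP in the gas phase. The geometry's own level has a reaction energy of -3.4 kcal/mol between the minima at the two ends of the path, in electronic energy at B3LYP-D3(BJ)/def2-SVP in the gas phase. The step shows a reaction energy of -14.2 kcal/mol between the separate, relaxed molecules of the two sides, in electronic energy at ωB97M-V/def2-TZVP//B3LYP-D3(BJ)/def2-SVP in the gas phase. The blind forecast of -19.0 kcal/mol for the reaction energy in electronic energy between the separate, relaxed molecules of the two sides at ωB97M-V/def2-TZVP//B3LYP-D3(BJ)/def2-SVP in the gas phase proved 4.8 kcal/mol too low.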